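The labelled step `CO[C:5]([CH2:2][C@H:8](C(F)(F)F)[CH:3]=[CH2:7])=[CH2:1]>>CO[C:5](=[CH2:2])[CH2:1][CH2:7]/[CH:3]=[CH:8]/C(F)(F)F` carries two substituents on its reacting atoms: a methoxy group on C5 and a trifluoromethyl group on C8. C5 also holds the methylene end C1 through a double bond, C8 also holds the vinyl unit of C3 and C7, and the methylene C2 links C5 to C8. Reading across the arrow, C7-C1 forms and C8-C2 breaks. C3-C8 rises to a double bond, as does C2-C5, while C7-C3 and C5-C1 each drop to a single bond. At the transition state these reacting atoms form a ring of six atoms, in the shape of a boat. The step drawn here, read from left to right, is a Cope rearrangement. How high does this saddle point stand, and which number deserves the name of barrier once the kind of energy is allowed to change? Unless the sentence names something else, read every energy as electronic energy at ωB97M-V/def2-TZVP on geometries from B3LYP-D3(BJ)/def2-SVP in the gas phase and every barrier as measured from the reactant at its lowest located minimum. On that footing the step has a 46.5 kcal/mol barrier at ωB97M-V/def2-TZVP//B3LYP-D3(BJ)/def2-SVP in the gas phase, in electronic energy, above the reactant at its lowest located minimum.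

What happens once zero-point energy enters? The saddle point then stands at a 45.4 kcal/mol barrier at ωB97M-V/def2-TZVP//B3LYP-D3(BJ)/def2-SVP in the gas phase, in electronic energy with zero-point energy, above the reactant at its lowest located minimum. The smaller basis tells the same part of the story: at B3LYP-D3(BJ)/def2-SVP in the gas phase, electronic energy with zero-point energy in place of electronic energy lowers the barrier, counted from the reactant at its lowest located minimum, by 1.1 kcal/mol. The next kind of energy is enthalpy, where the calculation arrives at a 44.8 kcal/mol barrier at ωB97M-V/def2-TZVP//B3LYP-D3(BJ)/def2-SVP in the gas phase, in enthalpy, above the reactant at its lowest located minimum. The corresponding shift has its own entry: at B3LYP-D3(BJ)/def2-SVP in the gas phase, enthalpy in place of electronic energy lowers the barrier, counted from the reactant at its lowest located minimum, by 1.7 kcal/mol. Free energy comes after that, and the harmonic treatment places the saddle point at a 46.9 kcal/mol barrier at ωB97M-V/def2-TZVP//B3LYP-D3(BJ)/def2-SVP in the gas phase, in free energy (harmonic, 1 atm), above the reactant at its lowest located minimum. Alongside it stands the comparison with the bare electronic value: at B3LYP-D3(BJ)/def2-SVP in the gas phase, free energy (harmonic, 1 atm) in place of electronic energy moves the barrier, counted from the reactant at its lowest located minimum, by 0.4 kcal/mol: the two values count as about the same.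

The soft vibrations can be handled differently. The treatment of low modes after Grimme gives each vibration an entropy between that of a harmonic oscillator and that of a free rotor, closer to the rotor the softer the vibration, while zero-point energy and enthalpy stay harmonic. This treatment yields a 46.3 kcal/mol barrier at ωB97M-V/def2-TZVP//B3LYP-D3(BJ)/def2-SVP in the gas phase, in free energy (low modes after Grimme, 1 atm), above the reactant at its lowest located minimum. Its comparison runs the same way: at B3LYP-D3(BJ)/def2-SVP in the gas phase, free energy (low modes after Grimme, 1 atm) in place of electronic energy moves the barrier, counted from the reactant at its lowest located minimum, by 0.2 kcal/mol: the two values count as about the same. What of the standard state? The other choice brings a 46.9 kcal/mol barrier at ωB97M-V/def2-TZVP//B3LYP-D3(BJ)/def2-SVP in the gas phase, in free energy (harmonic, 1 M), above the reactant at its lowest located minimum and a 46.3 kcal/mol barrier at ωB97M-V/def2-TZVP//B3LYP-D3(BJ)/def2-SVP in the gas phase, in free energy (low modes after Grimme, 1 M), above the reactant at its lowest located minimum.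

Where does the step lead? The step has a -6.5 kcal/mol reaction energy at B3LYP-D3(BJ)/def2-SVP in the gas phase, in electronic energy, between the minima at the two ends of the path. It also has a -5.9 kcal/mol reaction energy at ωB97M-V/def2-TZVP//B3LYP-D3(BJ)/def2-SVP in the gas phase, in electronic energy, between the minima at the two ends of the path.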